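Look at the two molecules on the board, and start with what sits on the reacting atoms. In `O=[C:5]=[CH:7]C(F)(F)F`, C7 carries a trifluoromethyl group and one hydrogen, and its neighbour C5 is the central carbon of the ketene. In `C[C:1](F)=[C:6]=O`, C1 carries a methyl group and a fluorine, and its neighbour C6 is again a central carbon. What has to happen? C7-C6 forms and C5-C1 forms. C7-C5 drops to a single bond, and C1-C6 drops to a single bond. The product is a four-membered ring with two ketone carbonyls across from one another.

The step drawn here, read from left to right, is a [2+2] cycloaddition of two ketenes to a cyclobutane-1,3-dione.

What would you predict from these structures alone? The forecaster reasoned that the fluorine and the trifluoromethyl group made both ketenes electron-poor. It reasoned that this would sharpen the electrophilicity of C5 and C6 and would dull the nucleophilicity of C7 and C1. The forecaster concluded that the net effect would be a raised barrier. The forecaster reasoned that the reaction would trade two cumulene double bonds for two sigma bonds and two ordinary ketone carbonyls. It expected that trade to release energy. The forecaster thought the fluorinated substituents would favour the saturated ring carbons over the ketene carbons.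

Now to the calculation, and first one convention: unless something else is named, an energy here is an electronic energy at ωB97M-V/def2-TZVP on geometries from B3LYP-D3(BJ)/def2-SVP in the gas phase, and a barrier is counted from the separated molecules.

How high is the saddle point, then? The calculation gives a 15.7 kcal/mol barrier in electronic energy above the separated molecules at ωB97M-V/def2-TZVP//B3LYP-D3(BJ)/def2-SVP in the gas phase. The blind forecast of 28.0 kcal/mol for the barrier in electronic energy above the separated molecules at ωB97M-V/def2-TZVP//B3LYP-D3(BJ)/def2-SVP in the gas phase lies 12.3 kcal/mol over the calculated value.

And the two sides of the reaction? The step has a reaction energy in electronic energy between the separate, relaxed molecules of the two sides at ωB97M-V/def2-TZVP//B3LYP-D3(BJ)/def2-SVP in the gas phase that comes to -33.8 kcal/mol. The blind forecast of -31.0 kcal/mol for the reaction energy in electronic energy between the separate, relaxed molecules of the two sides at ωB97M-V/def2-TZVP//B3LYP-D3(BJ)/def2-SVP in the gas phase lies 2.8 kcal/mol over the calculated value.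

So what does "the barrier" mean? One saddle point carries several numbers, all of them correct. The first stop on the way is a 16.8 kcal/mol barrier in electronic energy with zero-point energy above the separated molecules at ωB97M-V/def2-TZVP//B3LYP-D3(BJ)/def2-SVP in the gas phase. The enthalpy of activation is the enthalpy of the saddle point minus that of the separated molecules, with zero-point and thermal energy counted on both sides. Here you find a 16.1 kcal/mol barrier in enthalpy above the separated molecules at ωB97M-V/def2-TZVP//B3LYP-D3(BJ)/def2-SVP in the gas phase. Free energy comes next, where the harmonic treatment gives a 29.9 kcal/mol barrier in free energy (harmonic, 1 atm) above the separated molecules at ωB97M-V/def2-TZVP//B3LYP-D3(BJ)/def2-SVP in the gas phase. Treat the low modes after Grimme and you read a 30.5 kcal/mol barrier in free energy (low modes after Grimme, 1 atm) above the separated molecules at ωB97M-V/def2-TZVP//B3LYP-D3(BJ)/def2-SVP in the gas phase. Change the standard state and the harmonic figure becomes a 28.0 kcal/mol barrier in free energy (harmonic, 1 M) above the separated molecules at ωB97M-V/def2-TZVP//B3LYP-D3(BJ)/def2-SVP in the gas phase. The same change applied to the Grimme figure leaves you with a 28.6 kcal/mol barrier in free energy (low modes after Grimme, 1 M) above the separated molecules at ωB97M-V/def2-TZVP//B3LYP-D3(BJ)/def2-SVP in the gas phase.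

Now hold the geometries still and change the method. Keeping the structures of the saddle point and of the minima on both sides as B3LYP-D3(BJ)/def2-SVP gave them, the barrier in electronic energy above the separated molecules in the gas phase is 9.0 kcal/mol at B3LYP-D3(BJ)/def2-SVP, 5.9 kcal/mol at PBE0-D3(BJ)/def2-SVP, 10.5 kcal/mol at PBE0-D3(BJ)/def2-TZVP, 15.8 kcal/mol at ωB97X-D/6-311+G(d,p) and 15.7 kcal/mol at ωB97M-V/def2-TZVP.

What does each change do, measured from the geometry's own level? In electronic energy in the gas phase, the change from B3LYP-D3(BJ)/def2-SVP to PBE0-D3(BJ)/def2-SVP//B3LYP-D3(BJ)/def2-SVP lowers the barrier, counted from the separated molecules, by 3.2 kcal/mol. Next, in electronic energy in the gas phase, the change from B3LYP-D3(BJ)/def2-SVP to PBE0-D3(BJ)/def2-TZVP//B3LYP-D3(BJ)/def2-SVP raises the barrier, counted from the separated molecules, by 1.4 kcal/mol. Finally, in electronic energy in the gas phase, the change from B3LYP-D3(BJ)/def2-SVP to ωB97X-D/6-311+G(d,p)//B3LYP-D3(BJ)/def2-SVP raises the barrier, counted from the separated molecules, by 6.7 kcal/mol.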